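In `C[CH2:6][C:9][N:7](C)C>>C/[CH:6]=[CH:9]/[N:7](C)C`, the bond to be made is H6-C9 and the bond to be broken is H6-C6. The step drawn here, read from left to right, is a 1,2-shift of hydrogen in a singlet carbene. The reactant `C[CH2:6][C:9][N:7](C)C` is a carbene: its carbene carbon C9 is bonded to two atoms, C6 and N7, and carries no hydrogen. N7 bears two methyl groups. C6 is a methylene carbon that holds H6, a second hydrogen and a methyl group. The product `C/[CH:6]=[CH:9]/[N:7](C)C` is an enamine. H6 passes from C6 to C9, and C6-C9 rises to a double bond. In the product, C9 is bonded to three atoms, C6, N7 and the former H6, while C6 holds one hydrogen and its methyl group. That methyl group and N7 are drawn trans across the new double bond. The energies are electronic, in the gas phase; both levels are run on one set of geometries, from B3LYP-D3(BJ)/def2-SVP; reaction energies are differences between the reactant and the product, each at its lowest located minimum. For this step the calculation gives a reaction energy of -35.1 kcal/mol at B3LYP-D3(BJ)/def2-SVP and of -31.3 kcal/mol at ωB97M-V/def2-TZVP; that is a shift of +3.8 kcal/mol. For this class (117 counted steps), the shift has a median of +3.7 kcal/mol, eight of ten from +2.6 kcal/mol to +5.4 kcal/mol; this step, one of those counted, lies inside that span. As to a further step of the class, its reaction energy at B3LYP-D3(BJ)/def2-SVP plus 3.7 kcal/mol stands for the one at ωB97M-V/def2-TZVP, give or take 1.7 kcal/mol, that span's farthest reach from its median; the margin is on the shift between the two levels alone, not on how accurate either level is. On this step: -35.1 kcal/mol plus 3.7 kcal/mol gives -31.4 kcal/mol, where ωB97M-V/def2-TZVP gives -31.3 kcal/mol, 0.1 kcal/mol away, inside the margin.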